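I start with what the forecaster could see. It had the two structures, the list of bonds that change, the level and the medium. It had no energy, no length and no bond order from the calculation.

I read the structures myself. The reactant is `C=[CH:5][C:4](=O)/[C:3](O)=[C:7](\N)O`. The product is `C=[CH:5][C:7](N)(O)[C:3](O)=[C:4]=O`. C5 is the inner carbon of the vinyl group. In the reactant it sits on the carbonyl carbon C4. In the product it sits on C7, the carbon that bears the amino group and a hydroxyl group. C7-C5 forms. C4-C5 breaks. C3 stands between C4 and C7 and carries its own hydroxyl group. C3-C7 drops to a single bond. C3-C4 rises to a double bond. C4 keeps its oxygen, so it ends as the middle carbon of a cumulated unit. The amino and hydroxyl groups keep all their bonds.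

Now the forecast. The forecaster reasoned that a vinyl shift in a neutral molecule should be difficult, since no cationic or carbenoid centre would drive it. It pictured C5 bridging its old and its new partner, with both bonds expected to be long and C5 expected to be only weakly bound. The forecaster thought that the vinyl group's own pi system could help the bridging. It reasoned that the neighbouring amino and hydroxyl groups would push electron density toward C4. The forecaster judged that the barrier should be large all the same. It argued that the product would give up the conjugation of the reactant, so the step should be uphill. The forecaster inferred that the transition state would lie toward the product, and that the forming bond should be somewhat shorter there than the breaking one.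

I turn to the calculation and take the geometry of the saddle point as my starting question. The reacting atoms C5, C4, C3 and C7 form a ring of four atoms there. The new bond comes out as C7-C5 measuring 1.94 Å at the transition state. The forecast of 1.94 Å for C7-C5 is exactly the calculated value and counts as a hit. The old bond started as C4-C5 measuring 1.50 Å at the reactant end of the path. At the saddle point I find C4-C5 measuring 1.77 Å at the transition state. On this length, the forecast of 2.02 Å for C4-C5 is 0.25 Å longer than the calculated value. The guess that the forming bond would be shorter than the breaking one does not hold.

Next I ask how high the saddle point lies. A convention comes in here: unless something else is named, an energy here is an electronic energy at ωB97M-V/def2-TZVP on geometries from B3LYP-D3(BJ)/def2-SVP in the gas phase, and a barrier is counted from the minimum at the reactant end of the path. The climb amounts to a barrier of 63.8 kcal/mol in electronic energy above the minimum at the reactant end of the path at ωB97M-V/def2-TZVP//B3LYP-D3(BJ)/def2-SVP in the gas phase. The blind forecast of 52.0 kcal/mol for the barrier in electronic energy above the minimum at the reactant end of the path at ωB97M-V/def2-TZVP//B3LYP-D3(BJ)/def2-SVP in the gas phase lies 11.8 kcal/mol under the calculated value.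

What remains is where on the path the saddle point sits. For that I need bond orders, and the charges are IAO charges and the bond orders are of Wiberg's kind, in the IAO basis, at B3LYP-D3(BJ)/def2-SVP. C7-C5 has made 48% of its change in bond order at the transition state. C4-C5 has made 43% of its change in bond order. As for the position, the blind forecast that the transition state would be late does not hold: the saddle point is central.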